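Read as drawn, `CC(=O)[N-:1][N+:4](C)=[CH2:7].CC(=O)N[CH:6]=[CH2:5]>>CC(=O)N[C@H:6]1[CH2:7][N:4](C)[N:1](C(C)=O)[CH2:5]1` places an acetyl group on N1, a methyl group on N4 and an acetamido group on C6. The step drawn here, read from left to right, is a 1,3-dipolar cycloaddition of an azomethine imine to an alkene. The azomethine imine is a chain of three reacting-side atoms, N1, N4 and C7. N1 carries the formal negative charge and is bonded to the acetyl carbon. N4 carries the formal positive charge and the methyl group, and C7 is a methylene end joined to N4 by a double bond. The alkene is an acetamide whose nitrogen bears a vinyl group: C6 is bonded to that nitrogen and holds one hydrogen, and C5 is the methylene end of the double bond. Two bonds form. C7-C6 joins the methylene end of the azomethine imine to the substituted alkene carbon, and N1-C5 joins the acylated nitrogen to the methylene end of the alkene. C7-N4 drops to a single bond, and C6-C5 drops to a single bond. New in the product is a five-membered ring closed through these two bonds, with both ring nitrogens neutral and C6 a stereocentre as drawn. The two barriers are taken from the separated molecules; one level serves throughout, B3LYP-D3(BJ)/def2-SVP in the gas phase, for geometries and harmonic frequencies too; in this class two molecules meet at the saddle point. Vibrations keep half a quantum each even at absolute zero: the zero-point energy; its change on the way to the saddle point goes into the barrier. This step's barrier is 7.9 kcal/mol in electronic energy and 9.3 kcal/mol with zero-point energy: a correction of +1.4 kcal/mol. Among 101 steps of this class the correction runs from +1.2 kcal/mol to +1.7 kcal/mol in four cases of five, with +1.5 kcal/mol as its median; the step told here lies inside that range. Adding 1.5 kcal/mol to the electronic barrier of each of these steps gave the one with zero-point energy to within 0.3 kcal/mol in at least four cases in five: the margin to keep. 7.9 kcal/mol plus 1.5 kcal/mol makes 9.4 kcal/mol; computed: 9.3 kcal/mol; the gap, 0.1 kcal/mol, lies inside the margin.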